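Which bonds have to be made and broken in `C[Si](C)(C)C/[N:6]=[CH:3]/[CH:2]=[CH:5]\[O:7][C:4](C)=O>>C[Si](C)(C)C[N:6]([C:4](C)=O)/[CH:3]=[CH:2]\[CH:5]=[O:7]`, and what does the calculation give for its barrier?

N6-C4 has to form and O7-C4 has to break. As drawn, from left to right, this step is a 1,5-shift of an acyl group from oxygen to nitrogen. Let us read the reactant along its chain, which is open and holds no ring. At one end stands N6, an imine nitrogen that carries a trimethylsilylmethyl group and is double-bonded to C3. C3 carries one hydrogen and is joined by a single bond to C2. C2 carries one hydrogen and is double-bonded to C5, which also carries one hydrogen. C5 is singly bonded to O7, and O7, at the other end of the chain, is the oxygen of an enol ester, singly bonded to C4. C4 is the carbon of the acetyl group, and it bears a carbonyl oxygen and a methyl group. No bond within the trimethylsilylmethyl group changes, and C4 keeps its carbonyl oxygen and its methyl group throughout. The acetyl group starts on O7 and ends on N6, and C3, C2 and C5 lie between these two atoms. The chain between them changes as well. C3-C2 rises to a double bond, and C2-C5 drops to a single bond. N6-C3 drops to a single bond, and C5-O7 rises to a double bond. The product, `C[C:4](=O)[N:6](/[CH:3]=[CH:2]\[CH:5]=[O:7])C[Si](C)(C)C`, is an amide and an aldehyde in one chain: N6 now bears C4, C3 and the trimethylsilylmethyl group, and C5 is the aldehyde carbon.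

On geometries from B3LYP-D3(BJ)/def2-SVP throughout: electronic energies in the gas phase, with barriers from the reactant at its lowest located minimum. 7.9 kcal/mol at B3LYP-D3(BJ)/def2-SVP, 9.4 kcal/mol at B3LYP-D3(BJ)/def2-TZVP: this step's barrier moves by +1.5 kcal/mol between the two. The class's own record, 96 steps computed alike: a median move of +1.9 kcal/mol, eight of ten from +0.8 kcal/mol to +2.5 kcal/mol: this step lies inside that span. What to allow for on a next step of this class computed alike: 1.1 kcal/mol around the barrier at B3LYP-D3(BJ)/def2-SVP with the class's median added, as in eight of ten or more of these steps. This step's own sum, 9.8 kcal/mol, misses its barrier at B3LYP-D3(BJ)/def2-TZVP by 0.4 kcal/mol: within the allowance; without the median added the miss is 1.5 kcal/mol; this step is one of the 96 steps counted.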